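Can you walk me through which bonds change in this step, `c1coc([C@H:8]2[C@H:3]3[CH:5]=[CH:4][C@H:9]([CH:1]=[CH:7]3)[CH2:11]2)c1>>[cH:4]1[cH:5][cH:3][cH:7][cH:1][cH:9]1.c1coc([CH:8]=[CH2:11])c1`, and what is attached at the reacting atoms?

Start with the groups on the reacting carbons as drawn: C8 carries one hydrogen and a furan ring, joined through the ring carbon next to the oxygen, and C11 beside it is a methylene group. As drawn, from left to right, this step is a retro-Diels-Alder loss of an alkene from a bicyclooctadiene to an arene. The reactant has two bridgehead carbons, C3 and C9, each with one hydrogen. Three bridges run between them: one through C5 and C4, one through C7 and C1, each of these drawn with a double bond, and one through C8 and C11. The products are benzene and a furan that carries a vinyl group. Two bonds break, C3-C8 and C9-C11, and these are the links from the bridge through C8 and C11 to the bridgeheads. C11-C8, a single bond in the reactant, rises to a double bond, with C8 as the vinyl carbon on the furan ring and C11 as the methylene end. The single bonds C3-C5, C3-C7, C4-C9 and C9-C1 gain double-bond character. C5-C4 and C1-C7, drawn double in the reactant, are bonds of the benzene ring in the product.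

A solvent model enters by single points alone, on the geometries optimised in the gas phase; a barrier is counted from the reactant at its lowest located minimum; the barriers told here are electronic energies, all at B3LYP-D3(BJ)/def2-SVP. For this step the calculation gives a barrier of 23.1 kcal/mol in the gas phase and of 22.8 kcal/mol in a conductor-like polarizable continuum model of acetonitrile: the change of medium shifts the barrier by -0.3 kcal/mol. Looking at all 158 counted steps of this class, the median shift of the barrier is -0.7 kcal/mol; eight of ten lie between -1.2 kcal/mol and -0.1 kcal/mol; this step, itself counted, lies within that span. For a further step that belongs to this class, its barrier in the gas phase less 0.7 kcal/mol stands for the one in the conductor-like model of acetonitrile; the margin on that is 0.6 kcal/mol, the span's greatest distance from the median; the margin is as wide as the shift scatters in the class and says nothing of a model's accuracy; more than half of the median shift is margin here (0.6 kcal/mol of 0.7 kcal/mol): the direction carries to a further step, the size much less so. Taking this step as the case, 23.1 kcal/mol less 0.7 kcal/mol is 22.4 kcal/mol; in the conductor-like model of acetonitrile the calculation finds 22.8 kcal/mol; the gap, 0.4 kcal/mol, lies inside the margin; had nothing been taken off, only 0.3 kcal/mol would lie between the two: this step is served better without the rule. B3LYP-D3(BJ)/def2-SVP puts this step's gas-phase barrier too low: on the same geometries ωB97M-V/def2-TZVP gives 32.4 kcal/mol.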